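`Cl[C:6]1=[CH:8][CH:1]=[CH:5]C1.N#C[CH:4]=[CH2:9]>>N#C[C@H:4]1[C@@:6]2(Cl)C[C@H:5]([CH:1]=[CH:8]2)[CH2:9]1`

`CO[C:6]1=[CH:8][CH:1]=[CH:5]C1.N#C[CH:4]=[CH2:9]>>CO[C@@:6]12C[C@@H:5]([CH:1]=[CH:8]1)[CH2:9][C@@H:4]2C#N`

Read from left to right, both reactions drawn here are of one class: each is a Diels-Alder reaction.

What stays the same in both reactions is the dienophile, acrylonitrile, with its cyano group on C4 and a methylene end at C9, and the five-membered carbon ring of the diene, a cyclopentadiene built from C6, C8, C1, C5 and one unlabelled methylene carbon. Two bonds form in both the chloro member and the methoxy member: C6-C4 forms and C5-C9 forms. No bond breaks. Within the diene, C6-C8 drops to a single bond, C1-C5 drops to a single bond, and C8-C1 rises to a double bond; in the dienophile, C4-C9 drops to a single bond. At the transition state of each member the reacting atoms form a ring of six atoms, and the shape is exo, with the cyano group as reference. The one group that is changed stands on C6: a chlorine atom in the chloro member, a methoxy group in the methoxy member. C6 is a diene terminus and an atom that gains a bond, and its new partner, C4, bears the cyano group. The chloro member gives `N#C[C@@H:4]1[CH2:9][C@H:5]2[CH:1]=[CH:8][C@:6]1(Cl)C2` and the methoxy member gives `CO[C@@:6]12[CH:8]=[CH:1][C@@H:5]([CH2:9][C@@H:4]1C#N)C2`. Each product is a bridged bicycle with C6 and C5 as bridgeheads, linked by the methylene carbon, by the alkene carbons C8 and C1, and by C4 and C9.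

Each structure is the one optimised in the gas phase, and the solvent model is laid on it by a single point; electronic energy and the level B3LYP-D3(BJ)/def2-SVP hold for every barrier here; a barrier means, for both members, the height above the separated molecules; two barriers that lie 1.0 kcal/mol or less apart count as too close to call.

The chloro member's barrier stands at 9.0 kcal/mol and the methoxy member's at 6.7 kcal/mol in the gas phase; the methoxy member's is the lower by 2.3 kcal/mol.

In a conductor-like polarizable continuum model of acetonitrile the barrier is 8.4 kcal/mol for the chloro member and 5.3 kcal/mol for the methoxy member; the gap is 3.1 kcal/mol, and the lower barrier is the methoxy member's.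

The chloro member's barrier moves by -0.6 kcal/mol from the gas phase to the conductor-like model of acetonitrile, the methoxy member's by -1.4 kcal/mol; the methoxy member's barrier less the chloro member's makes a gap of -2.3 kcal/mol before the change and of -3.1 kcal/mol after, a move of 0.8 kcal/mol.

With 3,459 pairs of 3,704 reactions of this class counted, a barrier's move has a median size of 0.8 kcal/mol, a gap's move one of 0.4 kcal/mol, and eight of ten gaps move by no more than 1.0 kcal/mol; 2,014 of the pairs have a gap that is called in the gas phase: in the conductor-like model of acetonitrile the order is kept in 1,714 of these, turned round in 3 and too close to call in 297; this pair is among those counted.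

If a further pair of this class is in question, the gap in the conductor-like model of acetonitrile is usually found within 1.0 kcal/mol of the gap in the gas phase; a single barrier is another matter: its median move, 0.8 kcal/mol, is at least twice the gap's, 0.4 kcal/mol; the 1.0 kcal/mol comes from the spread of the gaps' moves and holds nothing of the error of the continuum model.

The gap of this pair moves by 0.8 kcal/mol, which lies within the 1.0 kcal/mol of eight in ten; and the order stands: the lower barrier is the methoxy member's in the gas phase and in the conductor-like model of acetonitrile.

How often such an estimate holds was counted on some computed cases of the class; for further cases it may hold less often.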